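Look first at the amide carbonyl carbon and the nitrogen joined to it, for that is the part that moves. Case A is `c1([C@H:8](C(NC2CCCCC2)=O)[N:5]([C:1]([c:7]2ccnc[cH:2]2)=[O:3])[c:4]2[cH:6]ccc(c2C)C)ccncc1`, and there the pair is C1 and N5. Case B is `[NH:12]([CH2:15][C:9](=[O:18])[N:13]([c:10]1[cH:16]ccc(c1)F)[C@@H:14](C(NC1CCCCC1)=[O:17])c1ccccc1C)C1CC1`, and there the pair is C9 and N13. Each shows a turn about the carbon-nitrogen bond in an N-aryl amide. One source serves for every figure in this note. Both geometries and energies were obtained with OrbMol v2, which is a neural network potential.

The nitrogen is built alike in both drawings. It carries the carbonyl carbon, an aromatic ring, and a carbon bearing a single hydrogen, a cyclohexyl amide and a second aromatic ring. The differences begin on the carbonyl carbon. In case A, C1 holds a pyridine ring through C7, joined at the ring position opposite the ring nitrogen. In case B, C9 holds a methylene group, C15, and that carbon carries N12, an amine with a cyclopropyl group and the hydrogen H12. The rings on nitrogen also part ways. C4 belongs to a benzene ring with methyl groups on the neighbouring carbon and on the carbon after it, while C10 belongs to a benzene ring with hydrogen on both neighbours and a fluorine one carbon further out. Away from the nitrogen, C8 holds a pyridine ring and C14 a methyl-bearing benzene ring. These molecules differ in more than the groups next to the axis.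

Take case A first. Counting starts at the first minimum, in gas-phase electronic energy. The turn costs a 20.5 kcal/mol barrier for case A. Each barrier comes from one starting conformer only. The calculation also gives 17.7 kcal/mol for the reverse step of case A, and counted from the start, the final form of case A is 2.8 kcal/mol higher. At the start C8 of case A stands on the side of O3, and at the end C4 does At the transition state both groups on N5 of case A lean toward O3, one on each face of the carbonyl plane Follow the oxygen through the angles. The dihedral angle O3-C1-N5-C8 of case A reads 85° at the saddle, against about 5° at the start and about 170° at the end; the torsion angle O3-C1-N5-C4 of case A reads -76° at the saddle, against about -160° at the start and about -5° at the end. Now read the bonds. C1-N5 of case A is 1.37 Å at the start, 1.43 Å at the saddle point and 1.37 Å at the end, and C1-O3 of case A goes from 1.22 Å at the start to 1.20 Å at the saddle and to 1.22 Å at the end. At the start the sum of the three bond angles at N5 of case A is 358°, at the saddle point about 355°, at the end 360°. The pyridine ring on C1 takes part too. A turn about C1-C7 of case A comes with the motion, and the departure from flat about C1-C7 of case A is about 50° at the start, about 0° at the saddle and about 65° at the end. The twist about C4-N5 (zero when flat) of case A moves from about 60° through about 70° in the transition structure to about 70°.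

Now case B. The route runs through a saddle point 14.6 kcal/mol above the start for case B and gives a barrier of 13.1 kcal/mol for the way back of case B. Counted from the start, the final form of case B is 1.5 kcal/mol higher. At the start C14 of case B stands on the side of O18, and at the end C10 does. At the saddle point both groups on N13 of case B lean toward O18, one on each face of the carbonyl plane. Here too the oxygen is the mark to follow. The torsion angle O18-C9-N13-C14 of case B moves from about 0° through 72° at the transition state to about -175°; the torsion O18-C9-N13-C10 of case B moves from about -170° through -72° at the saddle to about -5°. C9-N13 of case B moves from 1.38 Å through 1.44 Å at the transition state to 1.38 Å, and the angle sum at N13 of case B goes from 359° at the start to about 350° in the transition state and to 359° at the end. The amine arm joins in. The group joined through C9-C15 of case B turns as well, and at the transition state the torsion N13-C9-C15-N12 of case B comes to 44°; it is about 70° at the start and about -60° at the end. C9-C15 of case B is 1.52 Å at the start, 1.51 Å at the saddle and 1.52 Å at the end. The twist about N13-C10 (zero when flat) of case B moves from about 90° through about 85° at the transition state to about 85°. O17 is the carbonyl oxygen of the cyclohexyl amide on C14, and H12 sits on N12. At the start H12···O17 of case B is 3.6 Å, at the transition state 2.2 Å, at the end 2.4 Å.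

A word on the figures before the comparison. OrbMol v2 was built to copy ωB97M-V with def2-TZVPD. Keep the route in mind as well. One transition state was found per molecule, and more may exist. Now set the two amides side by side. Case A has the higher barrier, 5.9 kcal/mol above that of case B.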